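The step as drawn, `C=[CH:8][CH2:7]/[CH:3]=[N:1]/C>>C=[CH:8][N:1](C)[CH:3]=[CH2:7]`, starts from an imine with a vinyl group at the far end of its carbon chain: C8 carries the terminal methylene of that vinyl group and one hydrogen, C7 is a methylene carbon linking C8 to C3, C3 carries one hydrogen, and N1 carries a methyl group. The class of this step gathers steps that start from one molecule, drawn from a public data set and recomputed at one level, in each of which, as here, a carbon-nitrogen bond forms, a carbon-carbon bond breaks, a carbon-carbon single bond becomes a double bond and a carbon-nitrogen double bond becomes a single bond. For the class it counts which bonds change and which of them share an atom, nothing else in the molecule; no member has more than 10 non-hydrogen atoms. The reactant holds two double bonds, the terminal one at C8 and the imine bond C3-N1, with C7 linking them. Reactant and product are isomers, neither drawing has a ring, and neither carries a formal charge. The vinyl group changes its point of attachment: C7-C8 breaks and C8-N1 forms. C3-N1 drops to a single bond, and C7-C3 rises to a double bond. At the saddle point the reacting atoms C8, C7, C3 and N1 form a ring of four atoms. The product is a tertiary amine: N1 now bears the methyl group and two vinyl groups, one attached through C8 and a new one made of C3 and C7, with C7 as its methylene end. B3LYP-D3(BJ)/def2-SVP, gas phase, for energies, geometries and harmonic frequencies alike; in this class one molecule passes through the saddle point, and both barriers count from the minimum at the reactant end of the path. A barrier with zero-point energy is the electronic barrier plus the change in the energy that vibrations retain at absolute zero. With zero-point energy the barrier of this step reads 68.2 kcal/mol, in electronic energy 70.3 kcal/mol: they differ by the correction, -2.1 kcal/mol. 281 of this class's steps give a median correction of -2.1 kcal/mol; their middle four fifths span -3.2 kcal/mol to -1.4 kcal/mol; the step told here lies inside that range. Taking 2.1 kcal/mol off the electronic barrier of each of these steps gave the one with zero-point energy to within 1.1 kcal/mol in at least four cases in five: the margin to keep. For this step the median correction gives 68.2 kcal/mol, the computed barrier 68.2 kcal/mol: a gap of 0.0 kcal/mol, inside the margin.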